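Given `Brc1ccc(/[CH:6]=[CH:9]\[CH2:1][SiH3:4])cc1>>Brc1ccc([C@H:6]([SiH3:4])[CH:9]=[CH2:1])cc1`, does Si4 let go of C1 before it takes hold of C6?

The step drawn here, read from left to right, is a 1,3-silyl shift of an allylsilane.

Reading the drawing: Si4 sits on C1, the methylene end of a three-carbon chain, and C6, the other end, carries the bromophenyl ring. In the product Si4 is on C6, which now holds the ring, the silyl group and C9, and C1 is a terminal methylene. Si4-C6 forms and Si4-C1 breaks. C9-C6 drops to a single bond and C1-C9 rises to a double bond. The ring stands on the carbon that receives silicon.

Open points: does silicon make the trip in a single move, or is there an intermediate on the way? How far is silicon from each of its two carbons at the saddle point? The optimised structure has Si4-C6 at 2.40 Å and Si4-C1 at 2.42 Å at the transition state. For scale, the calculation has Si4-C1 at 1.90 Å at the reactant end of the path and Si4-C6 at 1.91 Å at the product end of the path.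

Do those lengths settle the opening question? The bond orders are of Wiberg's kind, in the IAO basis and the charges are IAO charges, at B3LYP-D3(BJ)/def2-SVP. Si4-C1 has made 77% of its change in bond order at the transition state, while Si4-C6 has made 22% of its change in bond order. As for the sequence, along the path Si4-C6 lags behind Si4-C1. Silicon's two bonds at the saddle point carry an Si4-C6 bond order of 0.21 at the transition state and an Si4-C1 bond order of 0.21. In the carbon chain, the calculation finds a C1-C9 bond order of 1.30 and a C9-C6 bond order of 1.22.

Where does this point lie between reactant and product? The saddle point is central, and the path runs in one stage.

Is silicon giving up electrons on the trip? Charges on the migrating atom come as Si4 with a charge of 0.64 e at the reactant end of the path and Si4 with a charge of 0.74 e at the transition state. The receiving carbon has C6 with a charge of -0.16 e at the reactant end of the path and C6 with a charge of -0.26 e at the transition state.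

Only now the energy. How high is the climb? Barriers are counted from the reactant at its lowest located minimum; unless something else is named they are given in electronic energy, in the gas phase, at ωB97M-V/def2-TZVP//B3LYP-D3(BJ)/def2-SVP. This step costs a barrier of 48.4 kcal/mol in electronic energy above the reactant at its lowest located minimum at ωB97M-V/def2-TZVP//B3LYP-D3(BJ)/def2-SVP in the gas phase. Does a continuum medium move that number? Going from the gas phase to the SMD (solvation model based on density) continuum model of acetonitrile at B3LYP-D3(BJ)/def2-SVP, in electronic energy, moves the barrier, counted from the reactant at its lowest located minimum, by 0.7 kcal/mol, which counts as about the same.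

And where does the step end? It closes with a 3.4 kcal/mol reaction energy in electronic energy between the separate, relaxed molecules of the two sides at ωB97M-V/def2-TZVP//B3LYP-D3(BJ)/def2-SVP in the gas phase.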